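Start with what sits on the carbons that have to react. In the aldehyde `CC/[CH:5]=[CH:6]/C=O`, C5 carries the ethyl group and C6 carries the aldehyde group, and these two groups stand trans across the double bond between those carbons. The aldehyde carbon is bonded straight to C6, and the ethyl group reaches C5 through its methylene carbon. Each of C5 and C6 also has one hydrogen. The other partner, `C1[CH:3]=[CH:9][CH:4]=[CH:7]1`, is a five-membered ring with a methylene carbon between C3 and C7. Its two double bonds are C3-C9 and C4-C7, and a single bond joins C9 and C4. C3 and C7 each carry one hydrogen and no other group.

Two bonds form: C3-C5 and C7-C6. C5-C6 drops to a single bond, C3-C9 drops to a single bond and C4-C7 drops to a single bond, while C9-C4 rises to a double bond. The carbons C3, C9, C4, C7, C6 and C5 end up in one new six-membered ring, with the methylene carbon bridging C3 and C7. Both paths make and change exactly these bonds, so the fork is one of name, exo or endo. The exo path leads to `CC[C@@H:5]1[C@@H:6](C=O)[C@@H:7]2[CH:4]=[CH:9][C@H:3]1C2` and the endo path to `CC[C@H:5]1[C@H:6](C=O)[C@@H:7]2[CH:4]=[CH:9][C@H:3]1C2`, two products that differ in the arrangement at C5 and C6. On each path the reacting atoms form a ring of six atoms at the transition state, and on both paths the aldehyde's carbonyl group is s-cis to the reacting C5-C6 double bond.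

The forecaster pictured the endo arrangement with the carbonyl carbon and oxygen lying over C4 and C9. It reasoned that this contact with the diene would ease the transition state slightly. The forecaster argued that the exo path would force the ethyl group toward the diene, and that this would cost more than the aldehyde group would cost on the endo path. The forecaster judged that both effects would push the same way. The forecaster expected that the endo path would have the lower barrier.

What follows is electronic energy at ωB97M-V/def2-TZVP on geometries from B3LYP-D3(BJ)/def2-SVP in the gas phase wherever nothing else is named, with each barrier counted from the separated molecules. The blind forecast that the endo path would have the lower barrier does not hold: the barrier in electronic energy above the separated molecules at ωB97M-V/def2-TZVP//B3LYP-D3(BJ)/def2-SVP in the gas phase on the exo path, 15.0 kcal/mol, and that on the endo path, 15.3 kcal/mol, are about the same.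

Now each path at its transition state. The bond orders are of Wiberg's kind, in the IAO basis, at B3LYP-D3(BJ)/def2-SVP. C3-C5 is the new bond at the carbon with the ethyl group, and C7-C6 is the new bond at the carbon with the aldehyde group. The optimised exo structure has C3-C5 at 2.07 Å and C7-C6 at 2.43 Å at the exo transition state. At the exo transition state, C7-C6 is less advanced than C3-C5. The optimised endo structure has C3-C5 at 2.02 Å and C7-C6 at 2.53 Å at the endo transition state. At the endo transition state, C7-C6 is less advanced than C3-C5.

With both structures in hand, the two barriers can be set side by side. The barrier in electronic energy above the separated molecules at ωB97M-V/def2-TZVP//B3LYP-D3(BJ)/def2-SVP in the gas phase of the endo path and that of the exo path lie 0.3 kcal/mol apart, which counts as about the same. The exo path and the endo path lie too close to name a winner.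

What then separates the two structures? At the carbon with the ethyl group, C3-C5 at the endo transition state, 2.02 Å, is shorter than that bond at the exo transition state, 2.07 Å. For the new bond at the carbon with the aldehyde group, C7-C6 at the exo transition state, 2.43 Å, is shorter than that bond at the endo transition state, 2.53 Å.

Where on the path do the two structures stand? The transition state is early in both paths. Now the bond orders of the two new bonds. The two paths are about the same in the share of its change in bond order that C3-C5 has made and the share of its change in bond order that C7-C6 has made, all at the transition state.

Next come the two products named at the start. The reaction energy in electronic energy between the separate, relaxed molecules of the two sides at ωB97M-V/def2-TZVP//B3LYP-D3(BJ)/def2-SVP in the gas phase on the exo path, -26.6 kcal/mol, and that on the endo path, -26.0 kcal/mol, are about the same. The same two transition structures carry one further pair of barriers. The barrier in electronic energy above the separated molecules at B3LYP-D3(BJ)/def2-SVP in the gas phase on the exo path, 8.9 kcal/mol, and that on the endo path, 9.7 kcal/mol, are about the same.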